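Here on the board is what the forecaster saw, and what set off its first thought: `C=CC[N+:5](=[CH2:1])[O-:7].CCO[C:4](C)=[CH2:6]>>C=CC[N:5]1[CH2:1][CH2:6][C@@:4](C)(OCC)[O:7]1`. The step drawn here, read from left to right, is a 1,3-dipolar cycloaddition of a nitrone to an alkene. Partner A is `C=CC[N+:5](=[CH2:1])[O-:7]`, which bears C1, N5 and O7, and partner B is `[CH2:6]=[C:4](C)OCC`, which bears C4 and C6.

The forecaster thought that the ethoxy oxygen would push electron density onto C6, the terminal carbon of partner B. Let us read the drawing alongside that thought. C6 is a methylene end, double-bonded to C4, and C4 bears a methyl group and the ethoxy group. In partner A, the methylene carbon C1 is double-bonded to N5, N5 carries the formal positive charge and an allyl group, and O7 carries the formal negative charge. Two bonds form, C1-C6 and O7-C4, and they close a ring of five atoms: N5, C1, C6, C4 and O7. C1-N5 drops to a single bond, and C6-C4 drops to a single bond.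

Now back to the forecaster's reasoning. It reasoned that C4 would become the positive end of partner B. C1 was expected to be the electrophilic end of partner A, open to approach because nothing would be attached to it beyond its hydrogens. The forecaster concluded that C6 reaching toward C1 would be the most advanced contact, and that O7 would close onto C4 later along the path. It therefore expected the C1-C6 distance at the transition state to be distinctly shorter than the O7-C4 distance. It expected O7-C4 to be quite long, since the methyl and ethoxy groups on C4 would stand in the way and positive character there would ease the need for an early bond. For the barrier, the forecaster thought of a reactive nitrone with a bare carbon meeting an electron-rich alkene, and it judged the height from that pairing. It reasoned that closing the ring would be strongly exothermic, and it concluded that the transition state would lie on the early side.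

Let us go to the saddle point. The optimised structure has C1-C6 at 2.15 Å at the transition state. The forecast of 2.12 Å for C1-C6 proved 0.03 Å too short, which counts as a hit. Now the carbon-oxygen contact, where the calculation shows O7-C4 at 2.31 Å. The forecast of 2.45 Å for O7-C4 proved 0.14 Å too long, which counts as a hit. For scale, we write beside these C1-C6 at 1.53 Å at the product end of the path and O7-C4 at 1.42 Å.

How far have the bonds come at the saddle point? By bond order is meant the Wiberg bond order in the IAO basis, by charge the IAO charge, at B3LYP-D3(BJ)/def2-SVP. The two new bonds show a C1-C6 bond order of 0.39 at the transition state and an O7-C4 bond order of 0.23, and the bonds of the old framework show a C1-N5 bond order of 1.38, a C6-C4 bond order of 1.47 and an N5-O7 bond order of 1.18. C1-C6 has covered 39% of the way to its product bond order, and O7-C4 has covered 25% of the way to its product bond order. The two forming bonds have made 32% of their change in bond order on average. Along the path the bonds change in one stage. The blind forecast that the transition state would be early holds: this is an early transition state.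

What about the frontier orbitals of the two partners? We put up the HOMO of partner B at -6.0 eV at B3LYP-D3(BJ)/def2-SVP and the LUMO of partner A at -0.7 eV at B3LYP-D3(BJ)/def2-SVP. The gap from the HOMO of partner A to the LUMO of partner B at B3LYP-D3(BJ)/def2-SVP, 6.9 eV, is larger than the gap from the HOMO of partner B to the LUMO of partner A at B3LYP-D3(BJ)/def2-SVP, 5.4 eV.

Then we turn to the energies. What follows is free energy (harmonic, 1 atm) at ωB97M-V/def2-TZVP on geometries from B3LYP-D3(BJ)/def2-SVP in the gas phase, with each barrier counted from the complex of the two partners, wherever nothing else is named. We start with the cost of bringing the partners into their shapes at the saddle point. The 13.7 kcal/mol of electronic energy to distort partner A, the 12.2 kcal/mol of electronic energy to distort partner B and the electronic interaction energy of -18.3 kcal/mol between them add up to the barrier of 7.6 kcal/mol in electronic energy above the separated molecules at B3LYP-D3(BJ)/def2-SVP in the gas phase. Across the whole step, the calculation has a reaction energy of -29.5 kcal/mol at ωB97M-V/def2-TZVP//B3LYP-D3(BJ)/def2-SVP in the gas phase, in free energy (harmonic, 1 atm), between the minima at the two ends of the path. That leaves the height of the pass itself, and here we write down an 18.8 kcal/mol barrier at ωB97M-V/def2-TZVP//B3LYP-D3(BJ)/def2-SVP in the gas phase, in free energy (harmonic, 1 atm), above the complex of the two partners. The blind forecast of 21.0 kcal/mol for the barrier in free energy (harmonic, 1 atm) above the complex of the two partners at ωB97M-V/def2-TZVP//B3LYP-D3(BJ)/def2-SVP in the gas phase proved 2.2 kcal/mol too high.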